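`COC[C:2](c1ccoc1)=[O+:7][BH3-:5]`

Start with C2 and see what sits on it: a methoxymethyl group, a furan ring, and a double bond to O7. The furan ring is joined to C2 through the ring carbon one atom removed from the ring oxygen, and the methylene of the methoxymethyl group stands between C2 and the ether oxygen. Next to C2, O7 carries a formal positive charge and a bond to B5. And B5? It bears three hydrogens, one of them named H5, and a formal negative charge. You can read the step as drawn: `COC[C:2](c1ccoc1)=[O+:7][BH3-:5]>>COC[C@H:2](c1ccoc1)[O:7][BH2:5]`.

As drawn, from left to right, this step is a hydride shift from boron to carbon in the Lewis adduct of a borane and a carbonyl compound.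

Which bonds change, and between which atoms? H5 starts on B5 and ends on C2: the B5-H5 bond breaks, and the H5-C2 bond forms. In the same step the C2-O7 double bond drops to a single bond. O7 stays bonded to B5 on both sides of the arrow, and the drawing gives that link a single line each time. The methoxymethyl group and the furan ring each stay on C2, with their own bonds as drawn on both sides. What becomes of the two formal charges? The product carries neither of them. And what is new in it? C2 now bears the former H5, O7, the methoxymethyl group and the furan ring, four different groups, so it is a stereocentre, drawn with one definite configuration. O7 now has two single bonds, to C2 and to B5, and B5 keeps its two remaining hydrogens.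

Barriers from the reactant at its lowest located minimum, in electronic energy, in the gas phase, on geometries optimised at B3LYP-D3(BJ)/def2-SVP. The barrier of this step: 17.4 kcal/mol at B3LYP-D3(BJ)/def2-SVP; 16.8 kcal/mol at B3LYP-D3(BJ)/def2-TZVP; the move, -0.6 kcal/mol. The 30 steps of its class computed alike show -0.7 kcal/mol in the median for that change, eight of ten between -1.2 kcal/mol and -0.4 kcal/mol: this step lies inside that span. Add the class's median to a barrier at B3LYP-D3(BJ)/def2-SVP: in eight of ten or more of these steps the sum lay within 0.5 kcal/mol of the barrier at B3LYP-D3(BJ)/def2-TZVP; on a next step of the class allow for as much. Tried on this step: 16.7 kcal/mol expected, 16.8 kcal/mol found at B3LYP-D3(BJ)/def2-TZVP: off by 0.1 kcal/mol, inside the allowance.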